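On the left of `C[SiH:9](C)[CH2:7][C:6](c1ccc(C=O)cc1)=[O:4]>>C[SiH:9](C)[O:4][C:6](c1ccc(C=O)cc1)=[CH2:7]`, a dimethylsilyl group sits on the methylene carbon C7: Si9 carries two methyl groups and one hydrogen. Next to C7 stands the ketone carbon C6, double-bonded to O4 and carrying a benzene ring. As drawn, from left to right, this step is a 1,3-shift of a silyl group from carbon to oxygen. The reactant is an aryl ketone with two carbonyl groups, the ketone at C6 and an aldehyde on the ring, para to C6. The product is a silyl enol ether, and the two sides are isomers: no atom is added or lost. On the product side, the new bond is Si9-O4, and the bond that is gone is Si9-C7. Si9 passes from C7 to O4. C7-C6 rises to a double bond. C6-O4 drops to a single bond. In the reactant, O4 is a carbonyl oxygen with one neighbour; in the product, it is an ether oxygen between Si9 and C6. C7 ends as a terminal methylene, with two hydrogens and its double bond to C6. C6 is now an alkene carbon bearing O4, C7 and the ring. The aldehyde is the one carbonyl group in the product. The energies are electronic, in the gas phase; the geometries come from B3LYP-D3(BJ)/def2-SVP and stay the same at both levels; each reaction energy is taken between the reactant and the product, each at its lowest located minimum. This step's reaction energy reads -7.6 kcal/mol at B3LYP-D3(BJ)/def2-SVP and -10.0 kcal/mol at B3LYP-D3(BJ)/def2-TZVP, a shift of -2.4 kcal/mol. In this class, with 203 steps counted, the shift has a median of -2.5 kcal/mol, eight of ten from -3.3 kcal/mol to -1.8 kcal/mol; this step is among those counted and lies inside that span. For a further step in this class, the estimate of the reaction energy at B3LYP-D3(BJ)/def2-TZVP is the value at B3LYP-D3(BJ)/def2-SVP less 2.5 kcal/mol, usually to within 0.8 kcal/mol, that span's farthest reach from its median; the margin tells how well the one level can stand in for the other in this class, not how accurate either is. This step by the rule: -7.6 kcal/mol less 2.5 kcal/mol comes to -10.1 kcal/mol, against -10.0 kcal/mol at B3LYP-D3(BJ)/def2-TZVP; the difference, 0.1 kcal/mol, is inside the margin.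

How often such an estimate holds was counted on some computed cases of the class; for further cases it may hold less often.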